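`O=C1CC/[N+:6](=[CH:2]\c2ccc(Br)cc2)[N-:3]1.C[CH:9]=[O:7]`

Two new bonds, C2-O7 and N3-C9, have to be made in `O=C1CC/[N+:6](=[CH:2]\c2ccc(Br)cc2)[N-:3]1.C[CH:9]=[O:7]>>C[C@H:9]1[N:3]2C(=O)CC[N:6]2[C@H:2](c2ccc(Br)cc2)[O:7]1`. C2-N6 drops to a single bond, and O7-C9 drops to a single bond. The step drawn here, read from left to right, is a 1,3-dipolar cycloaddition of an azomethine imine to a carbonyl group.

Take the left side atom by atom. In `O=C1CC/[N+:6](=[CH:2]\c2ccc(Br)cc2)[N-:3]1`, N6 carries the formal positive charge, N3 carries the formal negative charge, and the two nitrogens are bonded to each other. C2 is double-bonded to N6 and bears the bromophenyl group. N3 is also bonded to the carbonyl carbon of the ring, and N6 to a methylene carbon. The ring of this molecule has five atoms: two nitrogens, a carbonyl carbon and two methylene carbons. In the partner, `C[CH:9]=[O:7]`, C9 bears a methyl group and a hydrogen and is double-bonded to O7.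

On the right, in `C[C@H:9]1[N:3]2C(=O)CC[N:6]2[C@H:2](c2ccc(Br)cc2)[O:7]1`, C2 is bonded to N6, O7 and the bromophenyl group, while C9 is bonded to N3, O7 and the methyl group. O7 bridges C2 and C9. The product holds two five-membered rings that share one nitrogen-nitrogen bond, and it carries no formal charges.

The drawings give the atoms and the bonds, and they leave the energies along the path open. For what comes now, unless the sentence names something else, read every energy as electronic energy at B3LYP-D3(BJ)/def2-SVP in the gas phase and every barrier as measured from the complex of the two partners. In the same way, bond orders are Wiberg bond orders in the IAO basis.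

How far apart stand C2 and O7, and N3 and C9, partway up the climb? In the calculation, the point at 50% of the stretch of the path in which the bonds change has an electronic energy at B3LYP-D3(BJ)/def2-SVP in the gas phase of 11.9 kcal/mol above the complex of the two partners, with 2.09 Å for C2-O7 (bond order 0.25), 1.96 Å for N3-C9 (0.41).

Where does the transition state lie? On the computed path, 57% of the stretch of the path in which the bonds change lies before the transition state.

How high does the transition state stand? The climb comes out as a 12.6 kcal/mol barrier at B3LYP-D3(BJ)/def2-SVP in the gas phase, in electronic energy, above the complex of the two partners. Next to it stands a 10.1 kcal/mol barrier at ωB97M-V/def2-TZVP//B3LYP-D3(BJ)/def2-SVP in the gas phase, in electronic energy, above the complex of the two partners.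

Does the transition state count as early, central or late? By the computed bond orders, at the transition state the two forming bonds stand, on average, at 44% of their change in bond order; under 40% counts as early and over 60% as late, so it is central; the per cent of the stretch measures something else, the place on the way. The path runs in one stage.

How do C2-O7 and N3-C9 stand on the other side of the barrier? Here the point at 99% of the stretch of the path in which the bonds change has an electronic energy at B3LYP-D3(BJ)/def2-SVP in the gas phase of 6.8 kcal/mol below the complex of the two partners, with 1.47 Å for C2-O7 (bond order 0.89), 1.52 Å for N3-C9 (0.90). At 99% of that stretch the path is not yet at its end: the energy there lies 5.7 kcal/mol above the minimum at the product end of the path. The step has a reaction energy of -12.5 kcal/mol at B3LYP-D3(BJ)/def2-SVP in the gas phase, in electronic energy, between the minima at the two ends of the path. For steps of this kind the more reliable ωB97M-V/def2-TZVP puts the reaction energy about 7 kcal/mol lower than B3LYP-D3(BJ)/def2-SVP does, which would make it about -20 kcal/mol for this step.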